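Let us begin with what the forecaster had in front of it: the structures, the bonds that change, the level and the medium, and no number from any calculation. We put the same reaction on the board: `C[CH:7](C)[CH2:4][CH2:3][OH:5]>>C[C:7](C)=[CH2:4].[O:5]=[CH2:3].[H][H]`. Reading the left side along the chain, C7 carries two methyl groups and H7, C4 and C3 are the two methylene groups, and O5 on C3 carries H5. Three bonds break: C7-H7, C4-C3 and O5-H5. One bond forms: H7-H5, and the two hydrogens leave as molecular hydrogen. C7-C4 rises to a double bond in the alkene, and C3-O5 rises to a double bond in the carbonyl fragment. At the transition state the reacting atoms H7, C7, C4, C3, O5 and H5 form a ring of six atoms.

The forecaster reasoned that six electrons would shift around this ring in a thermally allowed process. The forecaster judged the bonds at stake to be poor partners. It expected a cost from cutting the strong C4-C3 bond. It expected a further cost from the firmly held hydroxyl hydrogen. The forecaster thought that H7-H5 would be hard to forge from two hydrogens that begin far apart. The forecaster reasoned that the tertiary C7 would help by weakening C7-H7, but that this help would count for little against cleaving C4-C3. The forecaster guessed a figure for the barrier from these costs.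

The forecaster pictured C4-C3 stretched at the transition state and still unsevered. The forecaster thought that the hydrogen transfers should be partly complete at that point, and it guessed a length for O5-H5 to go with that picture. The forecaster concluded that the transition state should sit centrally on the path, since bond cleavage and bond formation would both be partly advanced.

Now we turn to the calculation, and the height of the climb comes up. Barriers are counted from the minimum at the reactant end of the path; unless something else is named they are given in electronic energy, in the gas phase, at ωB97M-V/def2-TZVP//B3LYP-D3(BJ)/def2-SVP. For this step the calculation gives a barrier in electronic energy above the minimum at the reactant end of the path at ωB97M-V/def2-TZVP//B3LYP-D3(BJ)/def2-SVP in the gas phase that comes to 88.9 kcal/mol. The blind forecast of 80.0 kcal/mol for the barrier in electronic energy above the minimum at the reactant end of the path at ωB97M-V/def2-TZVP//B3LYP-D3(BJ)/def2-SVP in the gas phase lies 8.9 kcal/mol under the calculated value.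

The structure at the top of that climb has a single imaginary frequency of 1001i cm-1. We take the central bond of the chain, with C4-C3 at 1.53 Å at the reactant end of the path and C4-C3 at 2.16 Å at the transition state. The forecast of 2.15 Å for C4-C3 is 0.01 Å shorter than the calculated value and counts as a hit. At the hydroxyl end of the ring we write down O5-H5 at 0.96 Å at the reactant end of the path and O5-H5 at 1.41 Å at the transition state. The forecast of 1.35 Å for O5-H5 is 0.06 Å shorter than the calculated value and counts as a hit. The tertiary carbon has C7-H7 at 1.11 Å at the reactant end of the path and C7-H7 at 1.66 Å at the transition state. Along the path C7-H7 and O5-H5 change together. The bond between the two hydrogens shows H7-H5 at 0.88 Å at the transition state and H7-H5 at 0.76 Å at the product end of the path.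

What moves in the imaginary mode? C7-H7 makes up 40% of the stretching of the four forming and breaking bonds in the imaginary mode, and O5-H5 makes up 37% of the stretching of the four forming and breaking bonds in the imaginary mode. The remainder of that motion sits in the other two bonds: H7-H5 makes up 18% of the stretching of the four forming and breaking bonds in the imaginary mode, and C4-C3 makes up 4% of the stretching of the four forming and breaking bonds in the imaginary mode.

Bond orders and charges go on the board next, and they need a definition. Charges are IAO charges and bond orders are Wiberg bond orders in the IAO basis, at B3LYP-D3(BJ)/def2-SVP. The three bonds that break show C7-H7 with a bond order of 0.25 at the transition state and O5-H5 with a bond order of 0.28, along with C4-C3 with a bond order of 0.41. The remaining three bonds of the ring show H7-H5 with a bond order of 0.61, C7-C4 with a bond order of 1.49 and C3-O5 with a bond order of 1.54.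

Now the two hydrogens and their charges. On the board go H7 with a charge of 0.10 e at the reactant end of the path and H5 with a charge of 0.33 e. Beside them we write H7 with a charge of -0.07 e at the transition state and H5 with a charge of 0.14 e.

How far has each bond come? C7-H7 stands at 74% of its change in bond order, and O5-H5 stands at 69% of its change in bond order. C7-H7 and O5-H5 are about equally far along at the transition state. For the remaining pair, H7-H5 stands at 62% of its change in bond order at the transition state, and C4-C3 stands at 61% of its change in bond order. At the transition state, H7-H5 and C4-C3 are about equally far along. On average the four forming and breaking bonds stand at 66% of their change in bond order at the transition state. The calculation also reports a synchronicity of 0.95 at the transition state, and the path has a single stage. As for where the transition state sits on the path, the blind forecast that the transition state would be central does not hold: the transition state is late.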